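`C[C:3]#[N+:2][CH2-:6].FC(F)[C:8]1=[CH:9]CCCC1`

The eye goes straight to C6 in `C[C:3]#[N+:2][CH2-:6].FC(F)[C:8]1=[CH:9]CCCC1>>C[C:3]1=[N:2][CH2:6][C@H:9]2CCCC[C@@:8]12C(F)F`, the carbon with the formal negative charge at the end of the three-atom chain. The forecaster reasoned that the electron density of this chain would sit mostly on C6, and that C3, the carbon with the methyl group, would be the less nucleophilic end, a ranking that is probably mistaken, as the nitrile carbon, here C3, is usually the more nucleophilic end of a simple nitrile ylide.

As drawn, from left to right, this step is a 1,3-dipolar cycloaddition of a nitrile ylide to an alkene.

Partner A is `[CH2-:6][N+:2]#[C:3]C`, which bears N2, C3 and C6, and partner B is `FC(F)[C:8]1=[CH:9]CCCC1`, which bears C8 and C9.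

Two bonds form, C3-C8 and C6-C9, while N2-C3 drops from a triple to a double bond and C8-C9 drops to a single bond. The product has a new five-membered ring fused to the six-membered ring. C8 carries the difluoromethyl group and ends up with four carbon neighbours.

The forecaster argued that the difluoromethyl group would pull electrons out of the double bond. It reasoned that C9, the carbon with fewer substituents, would then be the natural site for attack by C6. It judged that C3-C8 would lag well behind C6-C9, since C8 would have to become quaternary. The forecaster expected C6-C9 to be considerably advanced at the transition state and C3-C8 to be still long. The forecaster reasoned that the difluoromethyl group would lower the acceptor orbital of the double bond, which should ease the barrier. It argued that the extra substituents on that double bond would push the barrier back up. The forecaster concluded that the transition state should be early, since the forming bonds would still be long and the ring closure should give back a lot of energy.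

Now the saddle point itself. The optimised structure has C6-C9 measuring 2.50 Å at the transition state. The forecast of 2.15 Å for C6-C9 was 0.35 Å too short. The other forming bond, in the calculation, shows C3-C8 measuring 2.37 Å. The forecast of 2.55 Å for C3-C8 was 0.18 Å too long. Set side by side, C6-C9 at the transition state, 2.50 Å, is longer than C3-C8, 2.37 Å. In the product the finished ring has C3-C8 measuring 1.54 Å at the product end of the path and C6-C9 measuring 1.54 Å.

How much bond is there at that point? Charges are IAO charges and bond orders are Wiberg bond orders in the IAO basis, at B3LYP-D3(BJ)/def2-SVP. The computed structure carries a C3-C8 bond order of 0.23 at the transition state and a C6-C9 bond order of 0.26. The old double bond stands at a C8-C9 bond order of 1.59. C3-C8 has covered 25% of the way to its product bond order, and C6-C9 has covered 26% of the way to its product bond order. On average the two forming bonds stand at 25% of their change in bond order. The blind forecast that the transition state would be early holds: the saddle point is early. Along the path C6-C9 and C3-C8 change together.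

Next come the two molecules as a pair. On their frontier orbitals, the gap from the HOMO of partner B to the LUMO of partner A at B3LYP-D3(BJ)/def2-SVP, 7.0 eV, is larger than the gap from the HOMO of partner A to the LUMO of partner B at B3LYP-D3(BJ)/def2-SVP, 5.2 eV. Between them, partner A has given up 0.13 e of charge at the transition state, and partner B has taken up 0.13 e of charge at the transition state.

What does it cost to bring them to this geometry? Unless something else is named, an energy here is an electronic energy at ωB97M-V/def2-TZVP on geometries from B3LYP-D3(BJ)/def2-SVP in the gas phase and a barrier is counted from the separated molecules. Bending partner A into its shape at the transition state takes an electronic distortion energy of partner A of 12.1 kcal/mol at B3LYP-D3(BJ)/def2-SVP in the gas phase. The same job on partner B takes an electronic distortion energy of partner B of 7.6 kcal/mol at B3LYP-D3(BJ)/def2-SVP in the gas phase. Against these two costs stands an electronic interaction energy of -15.8 kcal/mol between the two distorted partners at the transition state at B3LYP-D3(BJ)/def2-SVP in the gas phase. The whole step comes out with a -75.2 kcal/mol reaction energy between the separate, relaxed molecules of the two sides, in electronic energy at ωB97M-V/def2-TZVP//B3LYP-D3(BJ)/def2-SVP in the gas phase.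

That leaves the height of the climb. Across the methods, on the geometries optimised at B3LYP-D3(BJ)/def2-SVP, the saddle point's and those of the minima on both sides, the barrier in electronic energy above the separated molecules in the gas phase comes to 3.8 kcal/mol at B3LYP-D3(BJ)/def2-SVP, 7.3 kcal/mol at B3LYP-D3(BJ)/def2-TZVP, 3.0 kcal/mol at PBE0-D3(BJ)/def2-SVP, 5.9 kcal/mol at PBE0-D3(BJ)/def2-TZVP and 7.6 kcal/mol at ωB97M-V/def2-TZVP. The blind forecast of 10.0 kcal/mol for the barrier in electronic energy above the separated molecules at ωB97M-V/def2-TZVP//B3LYP-D3(BJ)/def2-SVP in the gas phase was 2.4 kcal/mol too high.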